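As drawn, the reaction is `c1ccc([C:8](COC/[CH:7]=[CH:6]/[CH:5]=[CH2:2])=[CH2:4])nc1>>c1ccc([C@@:8]23COC[C@@H:7]2[CH:6]=[CH:5][CH2:2][CH2:4]3)nc1`.

As drawn, from left to right, this step is an intramolecular Diels-Alder reaction.

Which groups sit on the reacting atoms? C8 carries a pyridine ring, attached through the ring carbon next to the nitrogen, and a methylene group that leads to the ether oxygen. Its double-bond partner, C4, is a methylene end. C7 bears one hydrogen and a methylene group that leads to the same oxygen. C6 and C5 bear one hydrogen each, and C2 is a second methylene end.

What joins these atoms in the reactant? A chain of three atoms, methylene, oxygen, methylene, runs from C8 to C7, and both reacting units belong to one molecule. C6-C7 and C2-C5 are the two double bonds of the diene, with the single bond C5-C6 between them. C4-C8 is the double bond of the other unit. The pyridine is the one ring of the reactant.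

Which bonds change? Two bonds form: C2-C4 joins the two methylene ends, and C7-C8 joins the two atoms that carry the chain. C6-C7 drops to a single bond, and so does C2-C5. C4-C8 drops to a single bond as well. C5-C6 rises to a double bond. The pyridine ring, the oxygen and the two methylene groups of the chain keep all their bonds.

What is new in the product? A six-membered carbon ring holds the double bond C5-C6. A five-membered ring holds the oxygen, and it shares the new bond C7-C8 with the carbon ring. C8 bears four carbons and no hydrogen, and C7 keeps its one hydrogen.

In this class one molecule passes through the saddle point; level, geometries and harmonic frequencies: B3LYP-D3(BJ)/def2-SVP, gas phase; both barriers count from the reactant at its lowest located minimum. Vibrations keep half a quantum each even at absolute zero: the zero-point energy; its change on the way to the saddle point goes into the barrier. A correction of +0.9 kcal/mol leads from 17.5 kcal/mol in electronic energy to 18.4 kcal/mol with zero-point energy. Four in five of 338 counted reactions of the class show a correction from +0.4 kcal/mol to +1.1 kcal/mol, median +0.8 kcal/mol. Among these reactions a correction of +0.8 kcal/mol brought the electronic barrier to the one with zero-point energy, within a margin of 0.4 kcal/mol, in at least four cases in five. This reaction's own sum, 18.3 kcal/mol, misses the computed 18.4 kcal/mol by 0.1 kcal/mol: inside the margin.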